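`c1cc(-c2cn[c:2]([N:4]=[N+:5]=[N-:7])[n:6]c2)co1`

One bond has to be made in this step, N6-N7, and none has to be broken outright: the ring nitrogen N6 closes onto the terminal azide nitrogen N7, and in the same step C2-N4 gains double-bond character. The whole change is `c1cc(-c2cn[c:2]([N:4]=[N+:5]=[N-:7])[n:6]c2)co1>>c1cc(-c2cn[c:2]3[n:4][n:5][n:7][n:6]3c2)co1`. The reactant, `[N-:7]=[N+:5]=[N:4][c:2]1ncc(-c2ccoc2)c[n:6]1`, is a pyrimidine, a six-membered ring in which two nitrogens flank a single carbon. That carbon, C2, carries the azide group, a chain of three nitrogens. N4 is the azide atom bonded to C2, N5 is the central atom with a formal positive charge, and N7 is the terminal atom with a formal negative charge. N6 is one of the two ring nitrogens next to C2 and carries no substituent. The other ring nitrogen is bonded to none of the azide atoms, in the reactant or in the product. On the ring carbon opposite C2 sits a furan ring, attached through a carbon that is one atom removed from the furan oxygen. The product, `c1cc(-c2cn[c:2]3[n:4][n:5][n:7][n:6]3c2)co1`, is bicyclic: a five-membered tetrazole ring, with one carbon and four nitrogens, is fused to the six-membered ring. Around the new ring the atoms run C2, N4, N5, N7, N6, and the two rings share the edge that joins C2 and N6. N6 is now bonded to three ring neighbours: C2, N7 and a ring carbon bearing hydrogen. The separated formal charges of the azide group are absent from the drawn product. The furan ring stays on the same carbon, opposite C2, and is unchanged.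

38 reactions that we have computed ourselves make up a card of this reaction's class: each, as drawn, an azide-tetrazole ring closure, each with a path that joins its two ends; all of them start from a 2-azidopyrimidine with a group at position 5. The level is ωB97M-V/def2-TZVP//B3LYP-D3(BJ)/def2-SVP in the gas phase, the energies are electronic, and a barrier counts from the minimum at the reactant end of the path. Eight of ten barriers of the card lie between 23.9 kcal/mol and 24.5 kcal/mol; the median is 24.2 kcal/mol. As an estimate for a member left out, the median of the others has a mean absolute error of 0.2 kcal/mol; for 100% of the members it lies within two kcal/mol. Left out in its turn, this reaction is given 24.1 kcal/mol. The calculation gives a barrier of 24.2 kcal/mol. Against the card's middle eight tenths this barrier lies inside the span. The estimate came out 0.1 kcal/mol too low, a miss about as large as the card's mean error of 0.2 kcal/mol. At the saddle point, N6-N7: between 1.93 Å and 1.94 Å in eight of ten of the card's reactions, 1.93 Å by the card's estimate, 1.94 Å in the calculation. By how far its bonds have changed, this is an early transition state.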